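`C[C:9]#[N+:6][CH2-:8].C[C:3]#[C:5]Br`

A methyl group sits on C9, another on C3, and bromine on C5, in the reaction as drawn: `C[C:9]#[N+:6][CH2-:8].C[C:3]#[C:5]Br>>C[C:9]1=[N:6][CH2:8][C:3](C)=[C:5]1Br`. As drawn, from left to right, this step is a 1,3-dipolar cycloaddition of a nitrile ylide to an alkyne.

What are the two molecules? In the ylide, C9 is triply bonded to N6, which carries the formal positive charge. N6 also holds C8, a methylene end with the formal negative charge. The partner is an alkyne whose triply bonded carbons are C3 and C5.

Which bonds change? Two bonds form: C9-C5 joins the methyl-bearing ylide carbon to the bromine-bearing alkyne carbon, and C8-C3 joins the methylene end to the methyl-bearing alkyne carbon. C5-C3, a triple bond in the alkyne, is a double bond in the product.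

What is the product? It is a neutral five-membered ring in which N6 is doubly bonded to C9.

The zero of every barrier is the separated molecules; barriers are told in electronic energy, at B3LYP-D3(BJ)/def2-SVP; a solvent model enters by single points alone, on the geometries optimised in the gas phase. This step's barrier stands at 6.1 kcal/mol in the gas phase and at 7.1 kcal/mol in a conductor-like polarizable continuum model of acetonitrile; the shift with the change of medium is +1.0 kcal/mol. In the class as counted, 305 steps, the median of the shifts is +1.8 kcal/mol, and +1.1 kcal/mol to +2.6 kcal/mol is the span of eight in ten; this step is one of the counted; it lies below that span. With a further step of the class in view, the class's rule gives that step's barrier in the conductor-like model of acetonitrile as the one in the gas phase plus 1.8 kcal/mol; the margin that goes with the estimate is 0.8 kcal/mol, the span's greatest distance from the median; the margin is as wide as the shift scatters in the class and says nothing of a model's accuracy. This step's barrier by the rule is 6.1 kcal/mol plus 1.8 kcal/mol, which is 7.9 kcal/mol, and the calculation in the conductor-like model of acetonitrile has 7.1 kcal/mol, and that leaves 0.8 kcal/mol, inside the margin; without the 1.8 kcal/mol of the rule the gap is 1.0 kcal/mol; the margin goes by the span's longer side, so a step past the end that lies nearer the median may still be inside it.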